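Student: Which bonds change when this ring falls apart, and what do the atoms and bonds look like along the way?

Tutor: Start with the drawing, `[H]/N=[c:7]1\[o:9][cH:4][n:8][n:5]1C>>C[N:5]=[N+:8]=[CH-:4].N=[C:7]=[O:9]`. The reactant is a ring of five atoms. Going round it, you meet the oxygen O9, the carbon C4 that bears a hydrogen, the nitrogen N8, the nitrogen N5 that bears a methyl group, and the carbon C7, which holds an imine nitrogen outside the ring and is joined back to O9. On the product side there are two molecules. One keeps C4, N8 and N5 in a chain with the methyl group at the N5 end, and it is drawn with a negative formal charge on C4 and a positive one on N8. The other keeps C7 and O9 with the outer nitrogen. Two ring bonds have to go: N5-C7 breaks and C4-O9 breaks. In the drawing C7-O9 rises to a double bond and N5-N8 rises to a double bond. At the transition state the reacting atoms form a ring of five atoms.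

One word on the ends before any number: at the product end of the path the product molecules lie side by side in one complex.

What charge does each labelled atom bear at the three places?

In e, and in the order reactant end of the path, transition state, product end, the labelled atoms bear these IAO charges, at B3LYP-D3(BJ)/def2-SVP: C7 0.38, 0.44, 0.52; O9 -0.31, -0.51, -0.33; C4 0.15, -0.02, -0.24; N8 -0.22, 0.11, 0.16; N5 -0.06, -0.06, -0.24.

Two atoms deserve a closer look. O9 is the ring oxygen, placed between C4 and C7, and in the product drawing it is the terminal oxygen of the fragment that holds C7. For this atom, O9 is more negative at the transition state than at either end of the path: by 0.20 e than at the reactant end, by 0.18 e than at the product end. N8 is the ring nitrogen between C4 and N5, the middle atom of the three-atom chain in the product drawing. The calculation finds that among the labelled atoms N8 has become more positive by 0.33 e on the way to the transition state, more than any other.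

Now the bonds. How far has each one come at the saddle point?

In the order reactant end of the path, transition state, product end, the bonds that change have these Wiberg orders (IAO basis, at B3LYP-D3(BJ)/def2-SVP): N5-C7 1.12, 0.60, 0.01; C4-O9 1.06, 0.12, 0.00; C7-O9 0.97, 1.61, 1.92; C4-N8 1.76, 2.23, 2.19; N5-N8 1.10, 1.40, 1.58.

Which of the two breaking bonds has gone further? C4-O9 joins the hydrogen-bearing carbon to the ring oxygen, and N5-C7 joins the methyl-bearing nitrogen to the imine carbon. In the computed path, of the bonds that form or break, C4-O9, which breaks, has come furthest at the transition state, 89% of its change in bond order, and N5-C7, which breaks, least, 47%. How evenly do the two share the change? Put as a single figure, the synchronicity at the transition state is 0.69: it is counted only over the bonds that form or break (N5-C7 and C4-O9), not over those that only change their order, and 1 would mean that all of them have gone through the same share of their change in bond order.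

How high is the climb? The ring opening has a 66.8 kcal/mol barrier in electronic energy above the minimum at the reactant end of the path at ωB97M-V/def2-TZVP//B3LYP-D3(BJ)/def2-SVP in the gas phase.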